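How high is the barrier of the step `COC(=O)C[N+:2](=[CH2:5])[O-:6].FC[C:8]#[CH:3]>>COC(=O)C[N:2]1[CH2:5][C:8](CF)=[CH:3][O:6]1`, and by how much does that number differ from level to level of theory?

Two bonds have to be made, C5-C8 and O6-C3. C5 is the methylene end of the nitrone, C8 is the alkyne carbon carrying the fluoromethyl group, and C3 is the alkyne carbon carrying hydrogen. No bond has to break outright: C5-N2 drops to a single bond, and the triple bond C8-C3 becomes a double bond. In the product, N2, C5, C8, C3 and O6 make up a ring of five atoms, and the formal charges on N2 and O6 are gone. As drawn, from left to right, this step is a 1,3-dipolar cycloaddition of a nitrone to an alkyne.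

At the saddle point the reacting atoms form a ring of five atoms. That saddle point and the minima on both sides were optimised at B3LYP-D3(BJ)/def2-SVP, and every other level here is a single point on those structures. What barrier does each level assign to this saddle point? What reaction energy comes with it? And what shift separates each barrier from the one at the geometry's own level?

The setting, unless another is named: electronic energy, B3LYP-D3(BJ)/def2-SVP, the gas phase, with a barrier measured from the separated molecules. The geometry's own level comes first: the calculation gives a barrier of 2.7 kcal/mol at B3LYP-D3(BJ)/def2-SVP in the gas phase, in electronic energy, above the separated molecules. For the whole step it finds a reaction energy of -56.4 kcal/mol at B3LYP-D3(BJ)/def2-SVP in the gas phase, in electronic energy, between the separate, relaxed molecules of the two sides.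

The single point at the next level returns a barrier of 4.2 kcal/mol at M06-2X/6-31G(d)//B3LYP-D3(BJ)/def2-SVP in the gas phase, in electronic energy, above the separated molecules. Beside it stands a reaction energy of -63.5 kcal/mol at M06-2X/6-31G(d)//B3LYP-D3(BJ)/def2-SVP in the gas phase, in electronic energy, between the separate, relaxed molecules of the two sides. Going from B3LYP-D3(BJ)/def2-SVP to M06-2X/6-31G(d)//B3LYP-D3(BJ)/def2-SVP, in electronic energy in the gas phase, raises the barrier, counted from the separated molecules, by 1.5 kcal/mol.

Two levels remain, one basis set after the other, and the first yields a barrier of 9.6 kcal/mol at ωB97X-D/6-311+G(d,p)//B3LYP-D3(BJ)/def2-SVP in the gas phase, in electronic energy, above the separated molecules. The step as a whole comes out at a reaction energy of -52.7 kcal/mol at ωB97X-D/6-311+G(d,p)//B3LYP-D3(BJ)/def2-SVP in the gas phase, in electronic energy, between the separate, relaxed molecules of the two sides. Going from B3LYP-D3(BJ)/def2-SVP to ωB97X-D/6-311+G(d,p)//B3LYP-D3(BJ)/def2-SVP, in electronic energy in the gas phase, raises the barrier, counted from the separated molecules, by 6.9 kcal/mol. The last level yields a barrier of 11.3 kcal/mol at ωB97X-D/def2-TZVP//B3LYP-D3(BJ)/def2-SVP in the gas phase, in electronic energy, above the separated molecules. With it, the whole step stands at a reaction energy of -51.9 kcal/mol at ωB97X-D/def2-TZVP//B3LYP-D3(BJ)/def2-SVP in the gas phase, in electronic energy, between the separate, relaxed molecules of the two sides. Going from B3LYP-D3(BJ)/def2-SVP to ωB97X-D/def2-TZVP//B3LYP-D3(BJ)/def2-SVP, in electronic energy in the gas phase, raises the barrier, counted from the separated molecules, by 8.6 kcal/mol.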